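Bonds to make and break in `Cl[C:7]1=[CH:6][CH2:8][CH2:11][CH:13]=[CH:1]1.[CH2:3]=[CH2:9]>>Cl[c:7]1[cH:6][cH:8][cH:11][cH:13][cH:1]1.[CH3:3][CH3:9]`: H8-C3 and H11-C9 form, H8-C8 and C11-H11 break. The step drawn here, read from left to right, is a transfer of two hydrogens from a dihydroarene to an alkene, drawn as one step. The left side holds `Cl[C:7]1=[CH:6][CH2:8][CH2:11][CH:13]=[CH:1]1`, a six-membered carbon ring with a chlorine substituent, and ethene, `[CH2:3]=[CH2:9]`. The right side holds chlorobenzene, `Cl[c:7]1[cH:6][cH:8][cH:11][cH:13][cH:1]1`, and ethane, `[CH3:3][CH3:9]`. C8 and C11 are the ring's two methylene carbons, directly bonded to each other, and each ends the step with one hydrogen. The chlorine sits on C7, a ring carbon that carries no reacting hydrogen. C3 and C9 are the two unsubstituted ends of ethene, and C3-C9 drops to a single bond. In the ring, C8-C11, C8-C6, C11-C13 and C1-C7 are drawn single on the left and gain double-bond character. C7-C6 and C13-C1 are the ring's double bonds on the left, and on the right they are bonds of the benzene ring. The level is B3LYP-D3(BJ)/def2-SVP in the gas phase, for geometries and harmonic frequencies too; for both reaction energies the reactant side's energy is taken off the product side's: a difference between the separate, relaxed molecules of the two sides; the class is one in which two molecules become two others. The correction of this step is +1.2 kcal/mol: its reaction energy is -43.5 kcal/mol in electronic energy and -42.3 kcal/mol with zero-point energy. Zero-point energy is what vibrations hold even at absolute zero: the correction is the product side's zero-point energy less the reactant side's. Over 2,071 computed steps of every class in which two molecules become two others (up to 23 non-hydrogen atoms), the median correction is +1.2 kcal/mol, four in five from -0.2 kcal/mol to +1.8 kcal/mol; without a class to go by, the estimate is the electronic reaction energy plus 1.2 kcal/mol, give or take 1.4 kcal/mol. A step run backwards has the opposite correction, though, so that estimate holds only for steps like those counted. Set apart as this class, 42 counted steps show a median correction of +1.2 kcal/mol, with +0.8 kcal/mol to +1.4 kcal/mol for four in five; this step lies inside that range. The class's rule gives a further step's reaction energy with zero-point energy as its electronic reaction energy plus 1.2 kcal/mol, give or take 0.4 kcal/mol (how far that range reaches from its median); a margin here is on the correction alone, not on the reaction energy's own accuracy. For this step the coarser estimate, -42.3 kcal/mol, meets the computed value to the tenth. With the class's median, -43.5 kcal/mol plus 1.2 kcal/mol, the estimate for this step, -42.3 kcal/mol, meets the computed value to the tenth; here the two rules come equally near.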